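Question: for the step `C[C:4](=[CH2:1])[NH:9][C:3](C)(C)[CH3:2]>>C/[C:4]([CH2:1][CH3:2])=[NH+:9]/[C-:3](C)C`, how high is the barrier at each of the levels applied to it, and how does each of them shift it against the level of the geometry?

Answer. One bond has to be made and one broken. C2-C1 forms, and C3-C2 breaks. The methyl carbon C2 leaves the quaternary carbon C3 of the tert-butyl group and ends on the methylene carbon C1. In the same step C4-C1 drops to a single bond, and C4 is drawn with a double bond to N9 in the product. The reactant `[CH2:1]=[C:4](C)[NH:9][C:3](C)(C)[CH3:2]` carries no formal charge. The product `[CH3:2][CH2:1]/[C:4](C)=[NH+:9]\[C-:3](C)C` is drawn with a positive charge on N9 and a negative charge on C3, which keeps two methyl groups.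

The saddle point and the minima on both sides of it were optimised once, and every other level enters as a single point on those structures. For the energies, the level is B3LYP-D3(BJ)/def2-SVP in the gas phase and the energies are given in electronic energy, unless something else is named; a barrier is counted from the minimum at the reactant end of the path. How high does the transfer of a methyl group from C3 to C1 come out, and how does the number differ among these levels?

For the climb to the saddle point, the barrier in electronic energy above the minimum at the reactant end of the path in the gas phase, always with the saddle point and the minima on both sides as optimised at B3LYP-D3(BJ)/def2-SVP, comes to 75.1 kcal/mol at B3LYP-D3(BJ)/def2-SVP, 76.3 kcal/mol at B3LYP/def2-SVP, 81.7 kcal/mol at M06-2X/def2-TZVP and 82.6 kcal/mol at ωB97M-V/def2-TZVP.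

The second question concerns the two ends of the path. At the geometry's own level the product minimum lies at a reaction energy of 29.9 kcal/mol in electronic energy between the minima at the two ends of the path at B3LYP-D3(BJ)/def2-SVP in the gas phase. The single points then give a reaction energy of 28.9 kcal/mol in electronic energy between the minima at the two ends of the path at B3LYP/def2-SVP//B3LYP-D3(BJ)/def2-SVP in the gas phase. Next comes a reaction energy of 36.8 kcal/mol in electronic energy between the minima at the two ends of the path at M06-2X/def2-TZVP//B3LYP-D3(BJ)/def2-SVP in the gas phase. The fourth value is a reaction energy of 38.9 kcal/mol in electronic energy between the minima at the two ends of the path at ωB97M-V/def2-TZVP//B3LYP-D3(BJ)/def2-SVP in the gas phase.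

What remains is the shift of the barrier, taken in the same order of levels. Set against B3LYP-D3(BJ)/def2-SVP, B3LYP/def2-SVP//B3LYP-D3(BJ)/def2-SVP raises the barrier, counted from the minimum at the reactant end of the path, by 1.2 kcal/mol, both in electronic energy in the gas phase. Set against B3LYP-D3(BJ)/def2-SVP, M06-2X/def2-TZVP//B3LYP-D3(BJ)/def2-SVP raises the barrier, counted from the minimum at the reactant end of the path, by 6.6 kcal/mol, both in electronic energy in the gas phase. Set against B3LYP-D3(BJ)/def2-SVP, ωB97M-V/def2-TZVP//B3LYP-D3(BJ)/def2-SVP raises the barrier, counted from the minimum at the reactant end of the path, by 7.6 kcal/mol, both in electronic energy in the gas phase.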